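Where between reactant and product does the transition state of this step lie? The drawn reaction is `[CH:7]#[N+:6][CH2-:4].FC(F)(F)Oc1ccc([C:1]#[N:3])cc1>>FC(F)(F)Oc1ccc([C:1]2=[N:3][CH2:4][N:6]=[CH:7]2)cc1`.

The step drawn here, read from left to right, is a 1,3-dipolar cycloaddition of a nitrile ylide to a nitrile.

Partner A is `[CH:7]#[N+:6][CH2-:4]`, which bears C4, N6 and C7, and partner B is `[N:3]#[C:1]c1ccc(OC(F)(F)F)cc1`, which bears C1 and N3.

Reading the drawing, C7 has to join C1 and C4 has to join N3, so two bonds form and no bond breaks. The product holds a five-membered ring. C1-N3 is drawn triple in partner B and double in the product, and N6-C7 is drawn triple in partner A and double in the product. C4 is a methylene end with a formal negative charge, N6 carries a formal positive charge, and C7 bears one hydrogen. On the side of partner B, C1 sits on a benzene ring with a trifluoromethoxy group at the para position.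

Three things stay open from the drawing alone. Does anything intervene between the two ends of the path? Which partner gives electrons? What does it cost to bend each partner into shape?

Take the path itself to begin with: along the path the bonds change in one stage. The optimised saddle point has 2.28 Å for C7-C1 and 2.35 Å for C4-N3 at the transition state. For comparison, the path ends with a C7-C1 distance of 1.49 Å at the product end of the path and a C4-N3 distance of 1.45 Å.

Distances alone leave open how much bonding exists at the saddle point. By bond order is meant the Wiberg bond order in the IAO basis, by charge the IAO charge, at B3LYP-D3(BJ)/def2-SVP. The two new links stand at a bond order of 0.28 for C7-C1 at the transition state and a bond order of 0.22 for C4-N3. And the bonds already in place? There the calculation has a bond order of 2.55 for C1-N3 and a bond order of 1.54 for N6-C4. The two forming bonds have made 24% of their change in bond order on average, and the transition state is early.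

Now the direction of electron flow. Partner A has given up 0.16 e of charge at the transition state, and partner B has taken up 0.16 e of charge at the transition state. The frontier orbitals speak to the same question: the gap from the HOMO of partner A to the LUMO of partner B at B3LYP-D3(BJ)/def2-SVP, 3.8 eV, is smaller than the gap from the HOMO of partner B to the LUMO of partner A at B3LYP-D3(BJ)/def2-SVP, 7.3 eV.

The remaining questions concern energy. What follows is electronic energy at ωB97M-V/def2-TZVP on geometries from B3LYP-D3(BJ)/def2-SVP in the gas phase wherever nothing else is named, with each barrier counted from the separated molecules. What does the bending cost? The electronic distortion energy of partner A at B3LYP-D3(BJ)/def2-SVP in the gas phase, 11.7 kcal/mol, is larger than that of partner B, 10.1 kcal/mol. Against that cost stands an electronic interaction energy of -15.7 kcal/mol between the two distorted partners at the transition state at B3LYP-D3(BJ)/def2-SVP in the gas phase.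

How high is the climb from the separated molecules? The calculation gives a barrier of 8.1 kcal/mol in electronic energy above the separated molecules at ωB97M-V/def2-TZVP//B3LYP-D3(BJ)/def2-SVP in the gas phase.

And where does the step end? Computed, it ends at a reaction energy of -65.5 kcal/mol in electronic energy between the separate, relaxed molecules of the two sides at ωB97M-V/def2-TZVP//B3LYP-D3(BJ)/def2-SVP in the gas phase.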